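Which bonds change when these two molecules react, and how high is the barrier?

Start with what sits on the reacting atoms. In `CO[CH:8]=[C:1]=O`, C8 bears a methoxy group and a hydrogen. It is doubly bonded to C1, and C1 carries a doubly bonded oxygen that has no label. In `COC(C)=[C:3]=[O:2]`, C3 is doubly bonded to O2 on one side and, on the other, to an unlabelled carbon that bears a methoxy group and a methyl group. The product as drawn is `CO/C(C)=[C:3]1/[C@H:8](OC)[C:1](=O)[O:2]1`.

The step drawn here, read from left to right, is a [2+2] cycloaddition of two ketenes to a 4-alkylidene beta-lactone (the diketene type).

Each molecule is a chain of three atoms joined by two double bonds, and the middle carbon of each chain, C1 in one and C3 in the other, is bonded to those two neighbours alone. Four atoms take part: C8 and C1 from one molecule, C3 and O2 from the other. Two bonds form, and both run between the molecules. C8-C3 is a new bond, joining the carbon that bears the methoxy group and the hydrogen to the middle carbon of the other chain. C1-O2 is a new bond as well, joining the middle carbon of the one chain to the labelled oxygen of the other. C8-C1 drops to a single bond. C3-O2 drops to a single bond. No bond breaks, and every atom of both molecules stays in the product.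

What is new in the product is a four-membered ring of C3, C8, C1 and O2. In it, C8 bears the methoxy group and the hydrogen and is drawn as a stereocentre, C1 bears its doubly bonded oxygen, O2 is the ring oxygen, and C3 bears a double bond outside the ring to the carbon with the methoxy and methyl groups.

Both barriers count from the separated molecules, at B3LYP-D3(BJ)/def2-SVP in the gas phase, with geometries and harmonic frequencies of that level; in this class two molecules meet at the saddle point.

Added here is the change in zero-point energy, the energy that a molecule's vibrations keep even at absolute zero.

This reaction's barrier: 8.4 kcal/mol in electronic energy, 9.7 kcal/mol with zero-point energy; the correction is +1.3 kcal/mol.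

In the 272 reactions counted for this class the median correction is +1.3 kcal/mol, four in five from +0.8 kcal/mol to +1.9 kcal/mol.

What to try on a further reaction of the class: add 1.3 kcal/mol, allow a margin of 0.6 kcal/mol; at least four cases in five stayed inside that.

Here: 9.7 kcal/mol by the sum, 9.7 kcal/mol by the calculation: 0.0 kcal/mol apart, inside the margin.

How often such an estimate holds was counted on some computed cases of the class; for further cases it may hold less often.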